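Which bonds have to be made and broken when `C[N-:6][N+:2]#[C:7]c1c(F)c(F)c(F)c(F)c1F.COC(=O)[C:5]#[N:3]>>COC(=O)[c:5]1[n:6](C)[n:2][c:7](-c2c(F)c(F)c(F)c(F)c2F)[n:3]1` is read from left to right?

Two bonds have to be made, C7-N3 and N6-C5; gone on the product side are the triple bonds between C7 and N2 and between N3 and C5, and each of these atom pairs remains joined by a bond drawn double when the ring is written with alternating bonds.

As drawn, from left to right, this step is a 1,3-dipolar cycloaddition of a nitrile imine to a cyano group.

Start with the left-hand molecule, `C[N-:6][N+:2]#[C:7]c1c(F)c(F)c(F)c(F)c1F`, the nitrile imine. Its chain runs from N6 through N2 to C7. N6 carries a methyl group and the formal negative charge, while N2 carries the formal positive charge and has no substituent beyond its two chain neighbours. C7 carries a pentafluorophenyl group, a benzene ring with fluorine on all five open positions.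

The other molecule, `COC(=O)[C:5]#[N:3]`, is methyl cyanoformate. C5 is triple-bonded to N3 and joined to the carbonyl carbon of a methyl ester group. N3 is the terminal atom of the cyano group and has no other substituent.

The product, `COC(=O)[c:5]1[n:3][c:7](-c2c(F)c(F)c(F)c(F)c2F)[n:2][n:6]1C`, is a neutral triazole: a ring of five atoms, three nitrogens and two carbons, in the order C5, N6, N2, C7, N3. The formal charges of the nitrile imine have no counterpart in it. N6 is the ring nitrogen with the methyl group, and its neighbour C5 bears the ester group. C7 bears the pentafluorophenyl group and stands between N2 and N3.

A reaction energy is the difference between the separate, relaxed molecules of the two sides; the energies are electronic, in the gas phase; both levels are run on one set of geometries, from B3LYP-D3(BJ)/def2-SVP. This step's reaction energy is -91.2 kcal/mol at M06-2X/def2-TZVP and -93.7 kcal/mol at ωB97M-V/def2-TZVP; the shift is -2.5 kcal/mol. For this class (76 counted steps), the shift has its median at -2.8 kcal/mol; -3.8 kcal/mol to -1.9 kcal/mol holds eight of ten; among those counted, this step lies inside that span. For a further step of this class, the reaction energy at ωB97M-V/def2-TZVP is estimated as the one at M06-2X/def2-TZVP less 2.8 kcal/mol, allowing 1.0 kcal/mol, as far as that span reaches from the median; the margin is on the shift between the two levels alone, not on how accurate either level is. For this step the rule yields -91.2 kcal/mol less 2.8 kcal/mol, that is -94.0 kcal/mol, where ωB97M-V/def2-TZVP gives -93.7 kcal/mol, a gap of 0.3 kcal/mol, inside the margin; without the median shift the two values lie 2.5 kcal/mol apart.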